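In `N/N=[C:8](/N)[CH:4](O)[C-:3]=[NH2+:5]>>N/N=[C:8](N)\[C:3]([NH2:5])=[CH:4]\O` the bond to be made is C8-C3 and the bond to be broken is C8-C4. A carbon-carbon bond forms, a carbon-carbon bond breaks, a carbon-carbon single bond becomes a double bond and a carbon-nitrogen double bond becomes a single bond: this pattern the step shares with the other members of its class, steps that start from one molecule, all from a public data set, all recomputed alike. Membership goes by the changing bonds and by which of them share an atom, not by what else the molecule bears; the largest member has 10 non-hydrogen atoms. The reactant is a neutral open chain with two formal charges, both at one end of it: C3 carries the negative charge and N5, doubly bonded to C3, carries the positive one. N5 bears two hydrogens and C3 bears none, its two neighbours being N5 and C4. C4, the middle carbon of the chain, bears one hydrogen and a hydroxyl group and is singly bonded to both C3 and C8. C8 is doubly bonded to a nitrogen that carries an amino group, and it bears a further amino group of its own. In the step C8 passes from C4 to C3, taking both of these substituents with it. C3-C4 rises to a double bond and C3-N5 drops to a single bond. At the saddle point C8, C3 and C4 form a ring of three atoms, and N5 lies outside it. In the product C3 is bonded to C8 and carries N5 as an amino group, C4 is a doubly bonded carbon bearing the hydroxyl group and one hydrogen, and neither formal charge remains. The geometries come from B3LYP-D3(BJ)/def2-SVP; the barriers, electronic energies in the gas phase, count from the minimum at the reactant end of the path. 25.6 kcal/mol at M06-2X/def2-TZVP, 27.4 kcal/mol at ωB97M-V/def2-TZVP: this step's barrier moves by +1.8 kcal/mol between the two. The class's own record, 137 steps computed alike: a median move of +2.1 kcal/mol, eight of ten from +1.2 kcal/mol to +2.8 kcal/mol: this step lies inside that span. Take the barrier at M06-2X/def2-TZVP of a next step computed alike and add the median of its class; the barrier at ωB97M-V/def2-TZVP should lie within 0.9 kcal/mol of that: of the steps counted, eight of ten or more bear that out. This step's own barriers, 25.6 kcal/mol at M06-2X/def2-TZVP and 27.4 kcal/mol at ωB97M-V/def2-TZVP, differ by 1.8 kcal/mol; the class's median added gives a sum of 27.7 kcal/mol, 0.3 kcal/mol away: within the allowance. This step belongs to the 137 steps counted.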